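Let us start with what the forecaster has on the board and what it lacks. It has the two drawn structures, `[H]/[N:5]=[C:3](C)/[CH:4]=[CH:6]/N` and `C/C(N)=C/[C-]=[NH2+]`, the list of bonds that change, and the method to be used. It has no geometry of the saddle point and no energy of any kind.

We read the drawing ourselves. H6 sits on C6, the carbon that also carries the amino group. N5 is the imine nitrogen, and C3, next to it, carries the methyl group. The hydrogen leaves carbon and lands on nitrogen: C6-H6 breaks and N5-H6 forms. The atoms N5, C3, C4, C6 and H6 close a ring of five atoms at the transition state. In the product as drawn, C6 bears a formal negative charge and the neighbouring nitrogen a formal positive one.

Now the forecast. The forecaster reasoned that a hydrogen crossing such a small ring could not travel in a straight line between carbon and nitrogen. It thought that the bent route would give poor overlap at both ends, and that the shift should therefore be costly in itself. The forecaster argued that the product, with its separated charges, should lie above the neutral reactant. From these two thoughts it expected a high barrier. The forecaster concluded that the saddle point should come late, so that the breaking bond would be stretched and the forming bond would be closer to its final length.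

We turn to the geometry. The calculation gives C6-H6 measuring 1.10 Å at the reactant end of the path and N5-H6 measuring 1.02 Å at the product end of the path, the two ordinary bonds that frame the transfer. At the saddle point it gives lengths of 1.24 Å for N5-H6 and 1.53 Å for C6-H6 at the transition state, and the motion across it has a single imaginary frequency of 1436i cm-1.

How far along is each bond? For the bookkeeping, charges are IAO charges and bond orders are Wiberg bond orders in the IAO basis, at B3LYP-D3(BJ)/def2-SVP. The calculation gives N5-H6 with a bond order of 0.51 at the transition state and C6-H6 with a bond order of 0.40. In terms of progress, N5-H6 stands at 59% of its change in bond order, and C6-H6 stands at 60% of its change in bond order. As for the sequence, along the path C6-H6 and N5-H6 change together, and the path has a single stage.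

What does the hydrogen carry as it crosses? The calculation gives a charge of 0.23 e on H6 at the transition state and a charge of -0.12 e on C6.

Now we need energies, and a convention for them: unless something else is named, an energy here is an electronic energy at ωB97M-V/def2-TZVP on geometries from B3LYP-D3(BJ)/def2-SVP in the gas phase, and a barrier is counted from the minimum at the reactant end of the path. The calculation gives a barrier of 36.5 kcal/mol in electronic energy above the minimum at the reactant end of the path at ωB97M-V/def2-TZVP//B3LYP-D3(BJ)/def2-SVP in the gas phase. For the step as a whole it gives a reaction energy of 24.5 kcal/mol in electronic energy between the minima at the two ends of the path at ωB97M-V/def2-TZVP//B3LYP-D3(BJ)/def2-SVP in the gas phase.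

We go through the guesses one at a time. On the forming bond, the blind forecast of 1.30 Å for N5-H6 at the transition state came out 0.06 Å too long, which counts as a hit. On the breaking bond, the forecast of 1.40 Å for C6-H6 came out 0.13 Å too short, which counts as a hit. On where the saddle point lies along the path, the blind forecast that the transition state would be late does not hold: the saddle point is central. On the energy, the blind forecast of 46.0 kcal/mol for the barrier in electronic energy above the minimum at the reactant end of the path at ωB97M-V/def2-TZVP//B3LYP-D3(BJ)/def2-SVP in the gas phase came out 9.5 kcal/mol too high.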